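`c1ccc([N+:4]#[C-:2])nc1.C[c:10]1[n:1][n:9][c:5](C)[n:11][n:8]1`

A methyl group sits on each of the ring carbons C10 and C5 of the tetrazine `Cc1nnc(C)nn1`, and these two carbons lie across the ring from each other. In the isocyanide `[C-:2]#[N+:4]c1ccccn1`, the terminal carbon C2 is bound to N4, and N4 bears a pyridyl ring. The step as drawn is `c1ccc([N+:4]#[C-:2])nc1.C[c:10]1[n:1][n:9][c:5](C)[n:11][n:8]1>>C[C@@:10]12/[C:2](=[N:4]\c3ccccn3)[C@@:5](C)([N:9]=[N:1]1)[N:11]=[N:8]2`. The step drawn here, read from left to right, is a [4+1] cycloaddition of an isocyanide to a 1,2,4,5-tetrazine.

The drawing shows two bonds forming, C2-C10 and C2-C5, so C2 bridges the two methyl-bearing carbons. C10-N8, C10-N1, N11-C5 and C5-N9 drop to single bonds, while N8-N11 and N9-N1 rise to double bonds. C2-N4 is drawn as a double bond in the product.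

The forecaster reasoned that the electron-poor ring carbons should accept the lone pair on C2. It expected the pyridyl group to weaken C2 as a donor and to raise the barrier relative to a simple alkyl case. It also expected both bonds to form in one event. The forecaster pictured the ring holding the two termini at a fixed distance. For the energy of the whole step, the forecaster judged that the bicyclic product and the lost ring stabilisation would cost energy. It expected the two new carbon-carbon bonds and the new imine double bond to outweigh that cost, and it expected the step to run downhill.

What follows is electronic energy at ωB97M-V/def2-TZVP on geometries from B3LYP-D3(BJ)/def2-SVP in the gas phase wherever nothing else is named, with each barrier counted from the separated molecules. The calculation gives a barrier of 17.4 kcal/mol in electronic energy above the separated molecules at ωB97M-V/def2-TZVP//B3LYP-D3(BJ)/def2-SVP in the gas phase. The blind forecast of 17.0 kcal/mol for the barrier in electronic energy above the separated molecules at ωB97M-V/def2-TZVP//B3LYP-D3(BJ)/def2-SVP in the gas phase came out 0.4 kcal/mol too low, which counts as a hit.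

A second starting point is the complex that the two partners form at the reactant end of the path. Taking that complex as the zero yields a barrier of 23.3 kcal/mol in electronic energy above the complex of the two partners at ωB97M-V/def2-TZVP//B3LYP-D3(BJ)/def2-SVP in the gas phase. How far apart do the two zeros lie on the geometry's own level? Counted from the complex of the two partners the barrier in electronic energy at B3LYP-D3(BJ)/def2-SVP in the gas phase is 8.4 kcal/mol higher than counted from the separated molecules. The depth of the complex is no sharp number here: in a double-zeta basis close partners borrow each other's basis functions, and that lowers both the complex and the transition state by a few kcal/mol against the separated molecules.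

The same structures can also be taken to other levels of theory. Across these, the barrier in electronic energy above the separated molecules in the gas phase, always with the saddle point and the minima on both sides as optimised at B3LYP-D3(BJ)/def2-SVP, comes to 13.4 kcal/mol at B3LYP-D3(BJ)/def2-SVP, 17.8 kcal/mol at B3LYP/6-31G(d), 8.1 kcal/mol at PBE0-D3(BJ)/def2-SVP and 17.4 kcal/mol at ωB97M-V/def2-TZVP. Set against B3LYP-D3(BJ)/def2-SVP, B3LYP/6-31G(d)//B3LYP-D3(BJ)/def2-SVP raises the barrier, counted from the separated molecules, by 4.4 kcal/mol, both in electronic energy in the gas phase; set against B3LYP-D3(BJ)/def2-SVP, PBE0-D3(BJ)/def2-SVP//B3LYP-D3(BJ)/def2-SVP lowers the barrier, counted from the separated molecules, by 5.3 kcal/mol, both in electronic energy in the gas phase.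

Continuum solvent comes last. For acetonitrile, going from the gas phase to a conductor-like polarizable continuum model of acetonitrile at B3LYP-D3(BJ)/def2-SVP, in electronic energy, moves the barrier, counted from the separated molecules, by 0.5 kcal/mol, which counts as about the same, and going from the gas phase to the SMD (solvation model based on density) continuum model of acetonitrile at B3LYP-D3(BJ)/def2-SVP, in electronic energy, raises the barrier, counted from the separated molecules, by 2.0 kcal/mol. For toluene, going from the gas phase to a conductor-like polarizable continuum model of toluene at B3LYP-D3(BJ)/def2-SVP, in electronic energy, moves the barrier, counted from the separated molecules, by 0.4 kcal/mol, which counts as about the same, and going from the gas phase to the SMD (solvation model based on density) continuum model of toluene at B3LYP-D3(BJ)/def2-SVP, in electronic energy, raises the barrier, counted from the separated molecules, by 2.5 kcal/mol.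

What remains is where the step leads. The path ends with a reaction energy of -5.6 kcal/mol in electronic energy between the minima at the two ends of the path at ωB97M-V/def2-TZVP//B3LYP-D3(BJ)/def2-SVP in the gas phase. It also shows a reaction energy of -2.4 kcal/mol in electronic energy between the minima at the two ends of the path at B3LYP-D3(BJ)/def2-SVP in the gas phase. The step has a reaction energy of -11.5 kcal/mol in electronic energy between the separate, relaxed molecules of the two sides at ωB97M-V/def2-TZVP//B3LYP-D3(BJ)/def2-SVP in the gas phase. The blind forecast of -14.0 kcal/mol for the reaction energy in electronic energy between the separate, relaxed molecules of the two sides at ωB97M-V/def2-TZVP//B3LYP-D3(BJ)/def2-SVP in the gas phase came out 2.5 kcal/mol too low.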